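Start with the drawing and ask which groups sit on the reacting atoms: `Br/[CH:7]=[CH:5]/[CH:6]=[CH2:3].N#C[C:4](C#N)=[CH2:8]>>N#C[C:4]1(C#N)[C@H:7](Br)[CH:5]=[CH:6][CH2:3][CH2:8]1`. You can read it off directly. C7 carries the bromine and sits at the end of a four-carbon chain with two double bonds, whose other end, C3, is a bare methylene end. On the second molecule, C4 carries both cyano groups, and C8 is again a bare methylene end. What must change? Two bonds form, C3-C8 and C7-C4, and a six-membered ring closes. C6-C5 rises to a double bond, while C3-C6, C5-C7 and C8-C4 each drop to a single bond.

The step drawn here, read from left to right, is a Diels-Alder reaction.

What would you expect for the barrier from these structures alone? The forecaster reasoned that the two cyano groups would lower it. It thought the bromine would do little to help. It expected a slight extra cost where the bromine-bearing carbon meets the carbon with the two cyano groups. And the reaction energy? The forecaster reasoned that turning two pi bonds into two sigma bonds would release energy. It expected the lost conjugation of the cyano groups and the new quaternary centre to temper that release.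

So how high is the barrier? Here is the convention: the level is ωB97M-V/def2-TZVP//B3LYP-D3(BJ)/def2-SVP in the gas phase, the energies are given in electronic energy and a barrier is counted from the separated molecules, unless something else is named. For this saddle point the calculation gives a barrier that comes to 13.8 kcal/mol in electronic energy above the separated molecules at ωB97M-V/def2-TZVP//B3LYP-D3(BJ)/def2-SVP in the gas phase. The blind forecast of 14.0 kcal/mol for the barrier in electronic energy above the separated molecules at ωB97M-V/def2-TZVP//B3LYP-D3(BJ)/def2-SVP in the gas phase came out 0.2 kcal/mol too high, which counts as a hit.

Now walk through the kinds of energy, one at a time. With zero-point energy you have a barrier that comes to 15.5 kcal/mol in electronic energy with zero-point energy above the separated molecules at ωB97M-V/def2-TZVP//B3LYP-D3(BJ)/def2-SVP in the gas phase. Enthalpy shows a barrier that comes to 14.8 kcal/mol in enthalpy above the separated molecules at ωB97M-V/def2-TZVP//B3LYP-D3(BJ)/def2-SVP in the gas phase. Free energy brings a barrier that comes to 28.0 kcal/mol in free energy (harmonic, 1 atm) above the separated molecules at ωB97M-V/def2-TZVP//B3LYP-D3(BJ)/def2-SVP in the gas phase.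

The treatment of low modes after Grimme places each vibration's entropy between that of a harmonic oscillator and that of a free rotor, the softer vibrations closer to the rotor, and it leaves zero-point energy and enthalpy harmonic. That treatment yields a barrier that comes to 28.8 kcal/mol in free energy (low modes after Grimme, 1 atm) above the separated molecules at ωB97M-V/def2-TZVP//B3LYP-D3(BJ)/def2-SVP in the gas phase.

What about the standard state? The harmonic treatment then shows a barrier that comes to 26.1 kcal/mol in free energy (harmonic, 1 M) above the separated molecules at ωB97M-V/def2-TZVP//B3LYP-D3(BJ)/def2-SVP in the gas phase. The Grimme treatment shows a barrier that comes to 26.9 kcal/mol in free energy (low modes after Grimme, 1 M) above the separated molecules at ωB97M-V/def2-TZVP//B3LYP-D3(BJ)/def2-SVP in the gas phase.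

From where do you count? A second starting point brings a barrier that comes to 15.5 kcal/mol in electronic energy above the complex of the two partners at ωB97M-V/def2-TZVP//B3LYP-D3(BJ)/def2-SVP in the gas phase. The free energy from the same complex shows a barrier that comes to 19.4 kcal/mol in free energy (harmonic, 1 M) above the complex of the two partners at ωB97M-V/def2-TZVP//B3LYP-D3(BJ)/def2-SVP in the gas phase.

Counted from the complex of the two partners the barrier in electronic energy at B3LYP-D3(BJ)/def2-SVP in the gas phase is 3.6 kcal/mol higher than counted from the separated molecules. Keep basis-set superposition in mind: with a double-zeta basis, partners that sit close use each other's basis functions, so the complex and the saddle point both come out a few kcal/mol too low relative to the separated molecules.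

Where does the step lead? The geometry functional shows a -38.5 kcal/mol reaction energy in electronic energy between the minima at the two ends of the path at B3LYP-D3(BJ)/def2-SVP in the gas phase. The path ends with a -43.4 kcal/mol reaction energy in electronic energy between the minima at the two ends of the path at ωB97M-V/def2-TZVP//B3LYP-D3(BJ)/def2-SVP in the gas phase. The two sides show a -45.1 kcal/mol reaction energy in electronic energy between the separate, relaxed molecules of the two sides at ωB97M-V/def2-TZVP//B3LYP-D3(BJ)/def2-SVP in the gas phase. The blind forecast of -38.0 kcal/mol for the reaction energy in electronic energy between the separate, relaxed molecules of the two sides at ωB97M-V/def2-TZVP//B3LYP-D3(BJ)/def2-SVP in the gas phase came out 7.1 kcal/mol too high.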